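`C[Se@@:1](=[O:5])[CH2:9]/[CH:7]=[CH:3]/c1ccoc1`

Notes to self, reading the drawing: Se1 carries a methyl group, the oxygen O5 and the methylene carbon C9, C9 is attached to the alkene carbon C7, and the other alkene carbon, C3, carries a furan ring, joined through the ring carbon one atom away from the ring oxygen: `C[Se@@:1](=[O:5])[CH2:9]/[CH:7]=[CH:3]/c1ccoc1>>C[Se:1][O:5][C@@H:3](c1ccoc1)[CH:7]=[CH2:9]`.

As drawn, from left to right, this step is a [2,3]-sigmatropic rearrangement of an allylic sulfoxide or selenoxide (the Mislow-Evans type).

The reactant is an allylic selenoxide with a trans double bond between C7 and C3, and Se1 is a stereocentre as drawn. The product is a selenenate ester: the methyl group on Se1, then O5, then C3, which is now the stereocentre and bears one hydrogen, the furan ring and a vinyl group made up of C7 and C9. C3-O5 forms and C9-Se1 breaks. C7-C9 rises to a double bond, C3-C7 drops to a single bond, and Se1-O5 drops to a single bond. At the saddle point the reacting atoms Se1, O5, C3, C7 and C9 form a ring of five atoms.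

All barriers rest on electronic energies from B3LYP-D3(BJ)/def2-SVP; a barrier is counted from the reactant at its lowest located minimum; no structure was relaxed in a solvent model: each such model acts on the gas-phase geometries as they are. For this step a barrier of 8.5 kcal/mol in the gas phase stands beside one of 10.1 kcal/mol in a conductor-like polarizable continuum model of toluene; that makes a shift of +1.6 kcal/mol. Across the 157 steps counted in this class, the median of the shifts is +1.5 kcal/mol, and +1.0 kcal/mol to +1.8 kcal/mol is the span of eight in ten; this step is one of the counted; it lies within that span. As for a further step of this class, the barrier in the gas phase plus 1.5 kcal/mol serves as the estimate of the one in the conductor-like model of toluene, the margin being 0.5 kcal/mol, the span's greatest distance from the median; the margin speaks of the shift alone and leaves open whether the continuum model is right. Worked through for this step, 8.5 kcal/mol plus 1.5 kcal/mol equals 10.0 kcal/mol, while the conductor-like model of toluene gives 10.1 kcal/mol; the two lie 0.1 kcal/mol apart, inside the margin; with nothing added the gap would be 1.6 kcal/mol. This step's gas-phase barrier is better taken from ωB97M-V/def2-TZVP, which on the same geometries gives 16.5 kcal/mol.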